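The bonds to be made and broken are read from the labelled reaction as drawn: `CC(=O)/[CH:5]=[N+:2](\C)[CH2-:9].C[Se][CH:1]=[CH2:8]>>C[Se][C@H:1]1[C@@H:5](C(C)=O)[N:2](C)[CH2:9][CH2:8]1`. As drawn, from left to right, this step is a 1,3-dipolar cycloaddition of an azomethine ylide to an alkene. Two bonds form, C5-C1 and C9-C8, and the drawing shows no connection between atoms broken outright. C1-C8 drops to a single bond. The left side holds two molecules. In the ylide, the reacting atoms are C5 and C9, with N2 between them. N2 bears a formal positive charge and carries a methyl group. C9 is a methylene end with a formal negative charge. C5 bears an acetyl group and is drawn with a double bond to N2. The alkene has a methylseleno group on C1, and C8 is its methylene end. The right side holds one molecule, with no formal charges and a five-membered ring containing one nitrogen atom. The double bond at N2 is gone from this side, and N2 is a neutral amine nitrogen. The acetyl group and the methylseleno group now stand on adjacent ring carbons, C5 and C1, and each of these two atoms is drawn as a stereocentre with a defined configuration. A single level serves throughout, B3LYP-D3(BJ)/def2-SVP in the gas phase, for geometries and harmonic frequencies too; a reaction energy here is the product side's energy less the reactant side's, taken between the separate, relaxed molecules of the two sides; in this class two molecules become one; free energies are for ideal gases at 298.15 K, each species at 1 atm. For this step the calculation gives a reaction energy of -53.9 kcal/mol in electronic energy and of -35.3 kcal/mol in free energy: its correction is +18.6 kcal/mol. Two molecules end as one, so free motion has turned into vibration: the entropy term alone comes to +15.0 kcal/mol; the rest of the correction, +3.6 kcal/mol, is zero-point energy and thermal enthalpy. Over 22,021 computed steps of every class in which two molecules become one (up to 28 non-hydrogen atoms), the correction has a median of +18.1 kcal/mol, and four in five lie between +16.1 kcal/mol and +19.7 kcal/mol; where no class is known, add 18.1 kcal/mol to the electronic reaction energy and keep a margin of 2.0 kcal/mol. That count is mostly of cycloadditions, though, and a whole class of any kind can lie outside its margin, often at about 15 kcal/mol. Counting this class alone, 449 steps give a median correction of +18.7 kcal/mol, four in five between +17.6 kcal/mol and +19.7 kcal/mol; this step lies inside that range. On a further step of the class the estimate of the reaction energy in free energy is its electronic reaction energy plus 18.7 kcal/mol, give or take 1.1 kcal/mol, that range's farthest reach from its median; such a margin covers the correction alone and says nothing of how accurate either reaction energy is. For this step the count of molecules alone leads to -35.8 kcal/mol, the calculation to -35.3 kcal/mol: a gap of 0.5 kcal/mol, inside the count's margin of 2.0 kcal/mol. The class's rule, worked likewise: -53.9 kcal/mol plus 18.7 kcal/mol gives -35.2 kcal/mol, 0.1 kcal/mol from the computed -35.3 kcal/mol, inside the class's margin of 1.1 kcal/mol; here the class's rule comes nearer.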